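I start with what is drawn. In `C[C:8](=O)[O:4]/[C:6](C)=[CH:5]\[C:3](=[O:1])c1ccoc1` an acetyl group sits on O4, and O4 sits on C6, which also carries a methyl group. C6 is joined to C5, C5 to C3, and C3 carries the ketone oxygen O1. The acetyl carbon C8 moves from O4 to O1. O1-C8 forms and O4-C8 breaks. The one change is the group on C3: a 3-furyl ring here, an oxazol-2-yl ring in `C[C:8](=O)[O:4]/[C:6](C)=[CH:5]\[C:3](=[O:1])c1ncco1`. The ring sits on C3, and C3 is bonded to O1, the atom that receives C8.

What should the ring do? The forecaster reasoned that the 3-furyl ring would donate into the ketone and stabilise the reactant. It expected the oxazol-2-yl ring to withdraw and give that ketone little such help. The forecaster pictured the transition state as a delocalised dicarbonyl anion bridged by an acylium-like acetyl fragment. It reasoned that a withdrawing ring on C3 would stabilise such a structure and that a donating ring would destabilise it. The forecaster concluded that the oxazol-2-yl member would have the lower barrier, and it guessed a size for the gap.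

Now the barriers: barriers are counted from the reactant at its lowest located minimum; unless something else is named they are given in electronic energy, in the gas phase, at ωB97M-V/def2-TZVP//B3LYP-D3(BJ)/def2-SVP. The blind forecast that the oxazol-2-yl member would have the lower barrier does not hold: the barrier in electronic energy above the reactant at its lowest located minimum at ωB97M-V/def2-TZVP//B3LYP-D3(BJ)/def2-SVP in the gas phase for the oxazol-2-yl member, 15.6 kcal/mol, is higher than that for the 3-furyl member, 14.1 kcal/mol. As for the size of the gap, the blind forecast of 1.5 kcal/mol for the gap by which the oxazol-2-yl member would lie below the other, both barriers taken in electronic energy above the reactant at its lowest located minimum at ωB97M-V/def2-TZVP//B3LYP-D3(BJ)/def2-SVP in the gas phase, came out 3.0 kcal/mol too large. Member against member, the barrier in electronic energy above the reactant at its lowest located minimum at ωB97M-V/def2-TZVP//B3LYP-D3(BJ)/def2-SVP in the gas phase of the oxazol-2-yl member lies 1.5 kcal/mol above that of the 3-furyl member.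

Now I look at each transition state. O1 is the oxygen beside C3. I ask about O1-C8 next, with O4-C8 beside it. O1-C8 at the transition state of the 3-furyl member, 1.74 Å, and O4-C8, 1.74 Å, are about the same. I turn to the other ring. O1-C8 at the transition state of the oxazol-2-yl member, 1.75 Å, and O4-C8, 1.76 Å, are about the same.

How far has each bond changed? For that question, the bond orders are of Wiberg's kind, in the IAO basis, at B3LYP-D3(BJ)/def2-SVP. Across the pair, the two members are about the same in the O1-C8 distance, the O4-C8 distance, the share of its change in bond order that O1-C8 has made and the share of its change in bond order that O4-C8 has made, all at the transition state. Along the path, the transition state is central in both members.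

Now I ask where the step ends. The reaction energy in electronic energy between the separate, relaxed molecules of the two sides at ωB97M-V/def2-TZVP//B3LYP-D3(BJ)/def2-SVP in the gas phase for the 3-furyl member, 0.4 kcal/mol, and that for the oxazol-2-yl member, 0.8 kcal/mol, are about the same.

One check remains, and I make it with the method behind the geometries. The barrier in electronic energy above the reactant at its lowest located minimum at B3LYP-D3(BJ)/def2-SVP in the gas phase for the 3-furyl member, 12.1 kcal/mol, is lower than that for the oxazol-2-yl member, 13.5 kcal/mol.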